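Take the bonds that have to be made and broken in this step, and read them off the atom labels: `C[CH2:9][N:7](N)[CH:4]=O>>C/[CH:9]=[N:7]\N.O=[CH2:4]`. By its class are meant the steps of two public data sets, computed anew, that share its pattern of bonds formed, broken and changed in order between the same elements.

Two bonds break, C9-H9 and N7-C4, and one forms, C4-H9. The bond C9-N7 is a single bond on the left and rises to a double bond on the right. That is four bonds to keep in view, so what sits at their atoms?

On the left you have one molecule, a formamide whose nitrogen, N7, carries three groups. The formyl carbon, C4, has a double bond to oxygen and one hydrogen of its own. The ethyl group is attached through its methylene carbon, C9, which bears a methyl group, the hydrogen H9 and one further hydrogen. The third group on N7 is an amino group, which places a second nitrogen directly beside N7.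

And on the right? The one molecule has become two. C4 has lost its link to N7 and now bears the former H9 beside its own hydrogen and its oxygen, and that molecule is formaldehyde. The other molecule is the hydrazone of acetaldehyde: its new feature is the double bond C9-N7, with C9 bearing the methyl group and one hydrogen, and N7 bearing the amino group.

Which atoms make up the ring at the saddle point? The reacting atoms C4, H9, C9 and N7 form a ring of four atoms there.

The geometries come from B3LYP-D3(BJ)/def2-SVP; the barriers, electronic energies in the gas phase, count from the minimum at the reactant end of the path. Between B3LYP/def2-SVP and B3LYP-D3(BJ)/def2-SVP this step's barrier moves by -0.6 kcal/mol: from 84.2 kcal/mol to 83.6 kcal/mol. Eight of ten of the 86 steps of its class computed alike show a move between -0.7 kcal/mol and +0.2 kcal/mol, with a median of -0.3 kcal/mol: this step lies inside that span. A small median move, -0.3 kcal/mol: what counts on a next step of this class computed alike is the allowance, 0.5 kcal/mol around the barrier at B3LYP/def2-SVP with the median added: it held in eight of ten or more of these steps. On this step itself 84.2 kcal/mol with the median added gives 83.9 kcal/mol, 0.3 kcal/mol from the 83.6 kcal/mol at B3LYP-D3(BJ)/def2-SVP: within that allowance; without the median added the miss is 0.6 kcal/mol; this step is itself among the 86 steps counted.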